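`O=[C:8]1[CH:1]=[C:3](Cl)[C@@H:4]1c1ccco1`

A chlorine sits on C3 and a furan ring on C4, and the ketone carbon C8 stands next to C4 in the ring: `O=[C:8]1[CH:1]=[C:3](Cl)[C@@H:4]1c1ccco1>>O=[C:8]=[CH:1]/[C:3](Cl)=[CH:4]/c1ccco1`. As drawn, from left to right, this step is an electrocyclic ring opening of a cyclobutenone to a vinylketene. The ring of the reactant has four atoms, all carbon, joined in the order C8, C1, C3, C4 and back to C8. C8 carries the ketone oxygen and no hydrogen. C1 carries one hydrogen and is joined to C3 by the ring's double bond. C3 carries the chlorine and no hydrogen. C4 is the one saturated ring carbon: it holds one hydrogen and the furan ring, attached through the furan carbon next to the furan oxygen, and it is a stereocentre as drawn. The chlorine and the furan ring therefore stand on neighbouring ring carbons, the ketone carbon is bonded directly to the carbon with the furan ring, and C1 lies between the ketone carbon and the carbon with the chlorine. One bond breaks: C8-C4, the single bond between the ketone carbon and the carbon with the furan ring. The other changes lie in bonds already present. C1-C3 drops to a single bond. C3-C4 rises to a double bond. C8-C1 rises to a double bond. What is new in the product is an open chain, with a ketene at C8 and C1 and a double bond between C3 and C4, drawn with C1 and the furan ring on opposite sides of it; C4 is no longer a stereocentre. The geometries come from B3LYP-D3(BJ)/def2-SVP; the barriers, electronic energies in the gas phase, count from the minimum at the reactant end of the path. At B3LYP-D3(BJ)/def2-SVP this step's barrier is 16.6 kcal/mol, at B3LYP-D3(BJ)/def2-TZVP 15.6 kcal/mol: a move by -1.0 kcal/mol. That move has a median of -1.4 kcal/mol in its class (95 steps computed alike) and runs from -1.9 kcal/mol to -1.1 kcal/mol in eight of ten: this step lies over the upper end of that span. A next step of this class computed alike: its barrier at B3LYP-D3(BJ)/def2-SVP plus the class's median, give or take 0.5 kcal/mol, is what to expect at B3LYP-D3(BJ)/def2-TZVP: it held in eight of ten or more of these steps. For this step too the sum came within the allowance: 15.2 kcal/mol, 0.4 kcal/mol from its barrier at B3LYP-D3(BJ)/def2-TZVP; the allowance is the longer of the span's two sides, so a step beyond the span's nearer end can still lie within the allowance; taken as it is, the barrier at B3LYP-D3(BJ)/def2-SVP misses that at B3LYP-D3(BJ)/def2-TZVP by 1.0 kcal/mol; this step is one of the 95 steps counted.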